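`C[C:7](=[CH2:2])[C:5](F)=[CH2:3].COC[CH:4]=[O:9]>>COC[C@H:4]1[CH2:3][C:5](F)=[C:7](C)[CH2:2][O:9]1`

`C[C:7](=[CH2:2])[C:5](F)=[CH2:3].C[CH:4]=[O:9]>>C[C:7]1=[C:5](F)[CH2:3][C@H:4](C)[O:9][CH2:2]1`

As drawn, from left to right, either reaction is a hetero-Diels-Alder reaction of a diene with a heterodienophile.

The single change between the two structures lies on C4, the aldehyde carbon: the methoxymethyl member carries a methoxymethyl group there, the methyl member a methyl group. C4 is a reacting atom, and the varied group stands directly on it. In the methoxymethyl group a methylene carbon is joined to C4; the ether oxygen is bonded to that methylene carbon and carries a methyl group of its own, and it takes no part in the bond changes. The diene is the same in both members: a chain of four carbons, C2, C7, C5 and C3, with C2 and C3 as its methylene ends, a methyl group on C7 and a fluorine on C5. The heterodienophile is methoxyacetaldehyde in the methoxymethyl member and acetaldehyde in the methyl member, with C4 doubly bonded to O9 in each. Two bonds form in both members, C3-C4 and C2-O9, and none breaks. Each of C3-C5, C7-C2 and C4-O9 drops to a single bond, and C5-C7 rises to a double bond. The products are dihydropyrans, six-membered rings that run O9, C2, C7, C5, C3, C4, with the fluorine on C5, the methyl group on C7 and the varied group on C4, now a stereocentre.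

The geometries come from the gas phase for both media; both members' barriers are counted from the separated molecules; which barrier is the lower is said only for gaps over 1.0 kcal/mol; all barriers here are electronic energies from one level, B3LYP-D3(BJ)/def2-SVP. Each member's transition state is the exo one; the endo paths are not compared here. The methoxymethyl member comes to a barrier of 19.3 kcal/mol in the gas phase, the methyl member to one of 21.7 kcal/mol; the methoxymethyl member's is the lower by 2.4 kcal/mol. In a conductor-like polarizable continuum model of acetonitrile one finds a barrier of 20.9 kcal/mol for the methoxymethyl member and of 23.1 kcal/mol for the methyl member; between the two lies a gap of 2.2 kcal/mol, the methoxymethyl member being the lower. The methoxymethyl member's barrier moves by +1.6 kcal/mol from the gas phase to the conductor-like model of acetonitrile, the methyl member's by +1.4 kcal/mol: the gap (the methyl member's barrier less the methoxymethyl member's) goes from +2.4 kcal/mol to +2.2 kcal/mol and so moves by 0.2 kcal/mol. Among 501 counted pairs that 513 reactions of the class form, barriers move by 0.9 kcal/mol in the median, gaps by 0.6 kcal/mol, each taken without its sign; in eight of ten pairs the gap moves by 1.3 kcal/mol at most; the order that is called in the gas phase, in 350 pairs, stands in the conductor-like model of acetonitrile in 322, is turned round in none and is too close to call in 28; the count takes in this pair too. As for a further pair of this class, what the gap is in the gas phase serves as the estimate in the conductor-like model of acetonitrile, and eight of ten stay within 1.3 kcal/mol of that; the barriers themselves move somewhat further: 0.9 kcal/mol in the median against 0.6 kcal/mol, less than twice as far; how true the continuum model is lies outside these numbers. This pair's gap moves by 0.2 kcal/mol, within the allowance of 1.3 kcal/mol; the order of the two holds, with the methoxymethyl member the lower in the gas phase as in the conductor-like model of acetonitrile.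

How often such an estimate holds was counted on some computed cases of the class; for further cases it may hold less often.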